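`C=[C:4]([O:7][CH:6]=O)[NH:9]N`

N9-C6, C6-O7 and N9-C4 are the bonds to make and break in `C=[C:4]([O:7][CH:6]=O)[NH:9]N>>C=[C:4]=[O:7].N[NH:9][CH:6]=O`. The class of this step gathers steps that start from one molecule, drawn from two public data sets and recomputed alike, in each of which, as here, a carbon-nitrogen bond forms, a carbon-nitrogen bond breaks, a carbon-oxygen bond breaks and a carbon-oxygen single bond becomes a double bond. The class takes in which changing bonds share an atom and leaves out all else in a structure; in size the members go up to 10 non-hydrogen atoms.

The starting molecule is an enol formate that also carries a hydrazine. A methylene end is doubly bonded to C4, and C4 bears O7 and N9 as well. O7 is the ester oxygen, joined to the formyl carbon C6, which bears one hydrogen and a carbonyl oxygen. N9 bears one hydrogen and a terminal amino nitrogen. In the drawing, N9 and C6 are linked only through C4 and O7. N9-C6 forms, which puts the inner hydrazine nitrogen on the formyl carbon. C6-O7 breaks, and N9-C4 breaks as well, in the same step. C4-O7 rises to a double bond. At the saddle point, N9, C4, O7 and C6 make up a ring of four atoms. One molecule gives two: ketene, in which C4 now bears O7 through a double bond and has lost its nitrogen, and formylhydrazine, in which N9 now bears the formyl carbon.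

Both barriers are electronic energies in the gas phase, counted from the minimum at the reactant end of the path, on geometries from B3LYP-D3(BJ)/def2-SVP. 30.2 kcal/mol at M06-2X/def2-TZVP, 28.3 kcal/mol at ωB97M-V/def2-TZVP: this step's barrier moves by -1.9 kcal/mol between the two. The class's own record, 128 steps computed alike: a median move of -2.5 kcal/mol, eight of ten from -3.8 kcal/mol to -1.5 kcal/mol: this step lies inside that span. For a next step computed alike expect the barrier at ωB97M-V/def2-TZVP within 1.3 kcal/mol of its barrier at M06-2X/def2-TZVP plus the class's median: of the steps counted, eight of ten or more bear that out. This step itself: 30.2 kcal/mol at M06-2X/def2-TZVP against 28.3 kcal/mol at ωB97M-V/def2-TZVP, 1.9 kcal/mol apart; with the median added 27.7 kcal/mol, 0.6 kcal/mol apart: within the allowance. This step is itself among the 128 steps counted.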